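What could the forecaster see? Only the drawn structures, the list of bonds that change, and the question asked. It saw no energy and no length from the calculation. I start from the same place.

I name the two molecules. Partner A is `[CH2:9]=[CH:3]/[CH:8]=[CH:1]\OC(C)=O`, which bears C1, C3, C8 and C9, and partner B is `O=C/[CH:6]=[CH:2]/Cl`, which bears C2 and C6. The acetoxy group stands on C1. C9 is a methylene end. Chlorine stands on C2, and the aldehyde group stands on C6. Two new bonds are needed, and the product has a six-membered ring. C9-C6 forms. C1-C2 forms. In the drawing C3-C8 rises to a double bond. C9-C3 drops to a single bond, and so do C8-C1 and C6-C2. The whole reaction reads `CC(=O)O/[CH:1]=[CH:8]\[CH:3]=[CH2:9].O=C/[CH:6]=[CH:2]/Cl>>CC(=O)O[C@H:1]1[CH:8]=[CH:3][CH2:9][C@@H:6](C=O)[C@@H:2]1Cl`.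

Now the forecaster's reasoning. The forecaster reasoned that the oxygen on C1 pushes electron density toward C9. It reasoned that the aldehyde group leaves C2 as the poorer end of partner B. The forecaster judged that the required pairing would fail to join the best two ends. It expected a weaker polar help and therefore a raised barrier. The forecaster thought that the acetoxy group would get in the way of the approaching partner and would cost further energy. On the lengths, the forecaster argued that C1-C2 joins two substituted carbons and should be the long one. It expected C9-C6 to be the short and more developed one, since that bond would join the methylene end to the carbon bearing the aldehyde group. The forecaster pictured a central transition state, with both bonds expected to be partly made.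

I turn to the calculation, geometry to begin with. The reacting atoms form a ring of six atoms at the saddle point, in the exo shape, with the aldehyde's carbonyl group s-cis to the C6-C2 double bond. The optimised structure has a C9-C6 distance of 2.39 Å at the transition state. On this bond, the forecast of 2.14 Å for C9-C6 was 0.25 Å too short. The other new bond comes next. I find a C1-C2 distance of 2.11 Å. The forecast of 2.38 Å for C1-C2 was 0.27 Å too long.

I want the motion at the saddle point as well. The structure carries a single imaginary frequency of 500i cm-1. Within that mode, of the stretching of the two forming bonds in the imaginary mode, C1-C2 makes up 65%.

How far have the bonds come? I need a definition for that: the bond orders are of Wiberg's kind, in the IAO basis, at B3LYP-D3(BJ)/def2-SVP. With it, C9-C6 has made 30% of its change in bond order at the transition state, and C1-C2 has made 43% of its change in bond order. On average the two forming bonds stand at 36% of their change in bond order. As for where the saddle point sits on the path, the blind forecast that the transition state would be central does not hold: the transition state is early.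

Next the cost of reaching that shape. A convention is due here: energies are given in electronic energy at ωB97M-V/def2-TZVP//B3LYP-D3(BJ)/def2-SVP in the gas phase, unless something else is named, and a barrier is counted from the separated molecules. Partner A needs 23.6 kcal/mol of electronic energy to distort partner A into its transition-state shape at B3LYP-D3(BJ)/def2-SVP in the gas phase. Partner B needs 13.6 kcal/mol of electronic energy to distort partner B into its transition-state shape at B3LYP-D3(BJ)/def2-SVP in the gas phase. Against these stands an electronic interaction energy of -26.1 kcal/mol between the two distorted partners at the transition state at B3LYP-D3(BJ)/def2-SVP in the gas phase. At the geometry level I get a barrier in electronic energy above the separated molecules at B3LYP-D3(BJ)/def2-SVP in the gas phase that comes to 11.2 kcal/mol. The overall change is a -46.1 kcal/mol reaction energy in electronic energy between the separate, relaxed molecules of the two sides at ωB97M-V/def2-TZVP//B3LYP-D3(BJ)/def2-SVP in the gas phase.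

The climb itself remains. The computed result is a barrier in electronic energy above the separated molecules at ωB97M-V/def2-TZVP//B3LYP-D3(BJ)/def2-SVP in the gas phase that comes to 19.2 kcal/mol. For this height, the blind forecast of 24.0 kcal/mol for the barrier in electronic energy above the separated molecules at ωB97M-V/def2-TZVP//B3LYP-D3(BJ)/def2-SVP in the gas phase was 4.8 kcal/mol too high.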